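`[CH:7]#[N+:6][S-:9].C[C:8](C)=[CH:4]C=O>>C[C:8]1(C)[CH:7]=[N:6][S:9][C@@H:4]1C=O`

`[CH:7]#[N+:6][S-:9].C[C:8](C)=[CH:4]c1cccc(Cl)c1>>C[C:8]1(C)[CH:7]=[N:6][S:9][C@H:4]1c1cccc(Cl)c1`

Each of the two reactions drawn here, read from left to right, is a 1,3-dipolar cycloaddition of a nitrile sulfide to an alkene.

Both reactions start from the same nitrile sulfide, a chain of three heavy atoms: C7 carries one hydrogen and a triple bond to N6, N6 carries a formal positive charge, and S9, bonded to N6, carries a formal negative charge. Both alkenes also share one frame: C8 bears two methyl groups and is double-bonded to C4, and C4 bears one hydrogen. In both reactions the same two bonds form, C7-C8 and S9-C4. The bond C8-C4 drops to a single bond, C7-N6 drops to a double bond, and no bond breaks. The one group that is changed stands on C4, an alkene atom that receives the new bond to S9. In the formyl member this group is a formyl group, bonded to C4 through its carbonyl carbon. In the 3-chlorophenyl member it is a benzene ring bonded to C4 through one ring carbon, with a chlorine atom meta to that carbon. Each group stands intact in the product. Each product is a five-membered ring of one sulfur, one nitrogen and three carbon atoms, with two methyl groups on one ring carbon and the varied group on the neighbouring ring carbon, drawn as a stereocentre.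

No structure is optimised anew for the other kind of energy: geometries and harmonic frequencies are those of B3LYP-D3(BJ)/def2-SVP; the barriers are told at B3LYP-D3(BJ)/def2-SVP, in the gas phase, all of them; for either member a barrier is the height above the separated molecules; no lower barrier is named where the two lie within 1.0 kcal/mol; 298.15 K and 1 atm, ideal gas, are the conditions of the free energies; at the saddle point the two molecules move as one: of two molecules' translation and rotation only one molecule's is left, and the free energy counts that loss where the electronic energy does not. The formyl member comes to a barrier of 4.2 kcal/mol in electronic energy, the 3-chlorophenyl member to one of 6.1 kcal/mol; the formyl member's is the lower by 1.9 kcal/mol. In free energy the calculation gives 17.1 kcal/mol for the formyl member and 18.3 kcal/mol for the 3-chlorophenyl member; the gap is 1.2 kcal/mol, and the lower barrier is the formyl member's. From electronic energy to free energy the formyl member's barrier moves by +12.9 kcal/mol and the 3-chlorophenyl member's by +12.2 kcal/mol: the gap (the 3-chlorophenyl member's barrier less the formyl member's) goes from +1.9 kcal/mol to +1.2 kcal/mol and so moves by 0.7 kcal/mol. With 522 pairs of 364 reactions of this class counted, 13.0 kcal/mol is the median size of a barrier's move and 0.5 kcal/mol that of a gap's; eight of ten gaps move by 1.0 kcal/mol or less; counted over the 284 pairs whose gap is called in electronic energy: the same order in free energy in 229, the other order in 1, too close to call in 54; this pair is among those counted. When a further pair of the class is taken up, take the gap in electronic energy as the estimate of the gap in free energy, usually to within 1.0 kcal/mol; against a gap's 0.5 kcal/mol, a barrier's own median move is 13.0 kcal/mol: twice as much or more; how true the harmonic treatment is lies outside these numbers. With 0.7 kcal/mol, the move of this pair's gap lies within the 1.0 kcal/mol that eight of ten keep; the pair's order holds: the formyl member has the lower barrier in electronic energy and in free energy.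

How often such an estimate holds was counted on some computed cases of the class; for further cases it may hold less often.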